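We mark the bonds first: `Cc1cccc(C(=O)n2cc3c(n2)CC[C@@H](Br)[C:2]3=[O:7])c1.[IrH+:3]<-1<-2<-3<-4<-5([O:6]CC[NH:4]5C)<-[cH]5[cH]1[cH]4[cH]2[cH-]35>>Cc1cccc(C(=O)n2cc3c(n2)CC[C@@H](Br)[C@H:2]3[OH:7])c1.[Ir+:3]<-1<-2<-3<-45(<-[cH]6[cH]4[cH]1[cH-]3[cH]26)[O:6]CC[N:4]5C`. By the drawing, C2-H3 and O7-H4 form while Ir3-H3 and N4-H4 break. What happens here is the reduction of a carbonyl group by an iridium hydride and the amine bound beside it. At the start Ir3 bears cyclopentadienyl and an amino alkoxide; H3 sits on the metal, and H4 sits on N4, which also carries a methyl group. The source of the structures and energies is the neural network potential OrbMol v2. The ketone at C2 and O7 sits on a carbocycle fused to a pyrazole, whose nitrogen bears a methylbenzoyl group, and the carbon next to C2 carries bromine. This is a single step of the cycle, from a complex treated as already formed. The whole is neutral, as the charges drawn on the metal and on its ring cancel, and at the start and at the end the two drawn molecules form a single complex.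

The forecaster had the drawing, the kind of step, the method and a note on the starting form, but no number. The forecaster took H3 for strongly hydridic, with iridium held between an electron-rich ring ligand and a hard alkoxide donor, and took H4 for acidified by coordination and already hydrogen-bonded to O7 at the outset. It judged C2 unusually electrophilic, with bromine on the neighbouring carbon and an acylated, electron-poor azole on the fused ring. From this it reasoned toward a concerted, asynchronous, outer-sphere step, with hydride leading and proton following. With the pair pre-organised by the hydrogen bond, the forecaster settled on a modest climb, and it saw little penalty from the aromatic ring or the bromine. It set the activated carbonyl, the donation from nitrogen and alkoxide into the amido metal and the new alcohol hydrogen bond against the loss of the strong iridium-hydrogen bond and the carbonyl conjugation, and it landed near thermoneutral, slightly uphill. From the electrophilic carbonyl the forecaster expected an early-to-central saddle point, with H3 still fairly near iridium and the forming bond to C2 still long.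

Now we follow the hydrogens along the path. In the arrangement computed, the aromatic ring on C2 points away from the ring ligand of Ir3. Ir3-H3 is 1.59 Å in the starting form and 1.94 Å at the top of the barrier, and N4-H4 moves from 1.02 Å in the starting form to 1.12 Å at the top of the barrier. C2-H3 is 1.20 Å at the top of the barrier and 1.09 Å in the final form, and in the final form O7-H4 is 0.97 Å. Where are the two hydrogens at the transition state? At the saddle point the hydride lies nearer to carbon than to the metal but still bridges both, and the proton is on the move. The saddle-point length of O7-H4 is left out, as the method fixes it less well. At the top of the barrier the angle N4-H4-O7 comes to 168°. We turn to the heavy atoms next. In the starting form O7-C2 is 1.21 Å, at the top of the barrier 1.32 Å, in the final form 1.41 Å. Ir3-N4 goes from 2.14 Å in the starting form to 2.09 Å at the top of the barrier and to 1.94 Å in the final form, and Ir3-O6 passes from 2.04 Å in the starting form to 1.98 Å at the top of the barrier and to 1.96 Å in the final form. Now we hold the forecast against the two distances it named. The guess of 1.65 Å for C2-H3 in the transition structure proved 0.45 Å too long, and for Ir3-H3 at the transition state the forecast stood at 1.72 Å, 0.22 Å too short. OrbMol v2 was fitted to ωB97M-V/def2-TZVPD, and a small network taught at this level on similar steps corrected the electronic energies. Zero-point energy is not part of the electronic energies, while a hydrogen moves in this step. Barriers are counted from the first minimum, in gas-phase electronic energy. We write a 21.1 kcal/mol barrier on the board. Only one starting conformer and arrangement of the partners was followed. The guess for the barrier, 8.0 kcal/mol, came out 13.1 kcal/mol too low. The step ends 6.4 kcal/mol above its start, and the guess of 1.0 kcal/mol for end minus start was 5.4 kcal/mol too low.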